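The bonds to be made and broken are read from the labelled reaction `C[CH:7]=[N+:2]=[N-:1].FC(F)[C:3]#[CH:9]>>C[C@@H:7]1[N:2]=[N:1][C:3](C(F)F)=[CH:9]1`. As drawn, from left to right, this step is a 1,3-dipolar cycloaddition of a diazo compound to an alkyne. On the left stand the diazo compound `C[CH:7]=[N+:2]=[N-:1]` and the terminal alkyne `[CH:9]#[C:3]C(F)F`; on the right stands a single molecule, `C[C@H:7]1[CH:9]=[C:3](C(F)F)[N:1]=[N:2]1`, with a ring of five atoms: C7, N2, N1, C3 and C9. Two bonds form: C7-C9 joins the diazo carbon to the terminal alkyne carbon, and N1-C3 joins the end nitrogen of the diazo unit to the internal alkyne carbon. No bond is broken outright. C7-N2, drawn double in the diazo compound, drops to a single bond. C9-C3, drawn triple in the alkyne, drops to a double bond. A methyl group sits on C7, and a difluoromethyl group sits on C3. The formal positive charge on N2 and the formal negative charge on N1 are gone from the product as drawn. C7 is a stereocentre in the product, drawn with one configuration. Both reaction energies are differences between the separate, relaxed molecules of the two sides, product side less reactant side; in this class two molecules become one; a single level serves throughout, B3LYP-D3(BJ)/def2-SVP in the gas phase, for geometries and harmonic frequencies too; 298.15 K, every species an ideal gas at 1 atm. A correction of +18.4 kcal/mol leads from this step's reaction energy of -59.9 kcal/mol in electronic energy to -41.5 kcal/mol in free energy. +14.9 kcal/mol is the entropy term by itself: two freely moving molecules have become one, which trades translation and rotation for vibration; beside the entropy term stands +3.5 kcal/mol of zero-point energy and thermal enthalpy. For the 22,021 computed steps of whatever class in which two molecules become one, the largest with 28 non-hydrogen atoms, the correction has a median of +18.1 kcal/mol, and four in five lie between +16.1 kcal/mol and +19.7 kcal/mol; a step of an unknown class can go by this: add 18.1 kcal/mol to its electronic reaction energy, give or take 2.0 kcal/mol. That margin comes from the classes counted, most of them cycloadditions, and does not hold for every class: many steps that join two molecules add only about 15 kcal/mol. In this one class 479 steps are counted: median correction +17.6 kcal/mol, four fifths of them between +15.8 kcal/mol and +19.3 kcal/mol; this step's own correction lies inside that range. For a further step of the class: add 17.6 kcal/mol to its electronic reaction energy to obtain the one in free energy; margin 1.8 kcal/mol, as far as that range reaches from the median; it is the correction's spread that the margin measures: how accurate the reaction energy is at this level is another matter. For this step the count of molecules alone leads to -41.8 kcal/mol, the calculation to -41.5 kcal/mol: a gap of 0.3 kcal/mol, inside the count's margin of 2.0 kcal/mol. The class's rule on this step: -59.9 kcal/mol plus 17.6 kcal/mol gives -42.3 kcal/mol, 0.8 kcal/mol from the computed -41.5 kcal/mol, inside the class's margin of 1.8 kcal/mol; of the two the rule by the count of molecules lands nearer.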